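Which bonds have to be made and which have to be broken, and between which atoms? Read them from the drawn reaction: `O=[C:6]([CH:2]=[N+:4]=[N-:3])[CH2:1]C1CCCC1>>[N:3]#[N:4].O=[C:6]=[CH:2][CH2:1]C1CCCC1`. The step drawn here, read from left to right, is a Wolff rearrangement. One bond forms: C1-C2. Two bonds break: C1-C6 and C2-N4. Two further bonds change their order: C6-C2 rises to a double bond, and N4-N3 is drawn as a double bond on the left and as a triple bond on the right.

What does the left side hold? A single molecule, `[N-:3]=[N+:4]=[CH:2][C:6](=O)[CH2:1]C1CCCC1`, with a diazo group at one end of its chain and a cyclopentyl group at the other. C6 is the carbonyl carbon: it bears the oxygen by a double bond, and its two carbon neighbours are C1 and C2. C2 is the diazo carbon: it bears one hydrogen, a single bond to C6 and a double bond to N4. N4 carries the formal positive charge. N3, the terminal nitrogen, carries the formal negative charge. C1 is a methylene carbon, bonded to C6 and to one carbon of the cyclopentyl group, a saturated ring of five carbons.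

And the right side? Two neutral molecules stand there, `[N:3]#[N:4]` and `O=[C:6]=[CH:2][CH2:1]C1CCCC1`. The first is dinitrogen, made of N3 and N4. The second is a ketene, and it holds no nitrogen at all. In it, C6 has a double bond to the oxygen and a double bond to C2, and C2 bears C1 and its hydrogen. Which parts of the molecule stay as drawn? The two hydrogens on C1, the bond from C1 to the cyclopentyl group, and every bond of that ring.

Both barriers count from the reactant at its lowest located minimum, at B3LYP-D3(BJ)/def2-SVP, with geometries and harmonic frequencies of that level, as an ideal gas at 298.15 K and 1 atm; in this class one molecule passes through the saddle point. The Gibbs free energy of activation is the electronic barrier plus the changes in zero-point energy and thermal enthalpy, plus the entropy term, which is minus the temperature times the change in entropy. The barrier goes from 43.6 kcal/mol in electronic energy to 38.6 kcal/mol in free energy: by -5.0 kcal/mol. One molecule keeps its translation and nearly all its rotation: the entropy term alone comes to -2.2 kcal/mol. In the 104 reactions counted for this class the median correction is -4.9 kcal/mol, four in five from -5.6 kcal/mol to -3.6 kcal/mol; here it lies inside that range. For a further reaction of the class: its electronic barrier less 4.9 kcal/mol, margin 1.3 kcal/mol: enough in at least four of five counted reactions. What the median correction gives here, 38.7 kcal/mol, misses the computed 38.6 kcal/mol by 0.1 kcal/mol: inside the margin. B3LYP-D3(BJ)/def2-SVP puts this step's electronic barrier too high: on the same geometries ωB97M-V/def2-TZVP gives 33.4 kcal/mol.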